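A: Two bonds to hydrogen are at stake in `C=C(c1ccccc1Cl)/[CH:3]=[CH:6]\[CH:5]=[CH:1]/[CH3:9]>>C=C(c1ccccc1Cl)[CH2:3]/[CH:6]=[CH:5]\[CH:1]=[CH2:9]`: H9-C9 breaks and H9-C3 forms.

B: And the carbon chain between those two ends?

A: C9-C1 rises to a double bond and C5-C6 rises to a double bond. C1-C5 drops to a single bond and C6-C3 drops to a single bond. C9 is a methyl carbon on the left and a methylene end on the right.

A: The step drawn here, read from left to right, is a [1,5]-sigmatropic hydrogen shift.

B: How high is the barrier to that shift? Is it one number or several? What becomes of it when the kind of energy changes, when the level changes, when a medium surrounds the molecule? And where does the step end?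

A: One convention for everything that comes: energies are given in electronic energy at ωB97M-V/def2-TZVP//B3LYP-D3(BJ)/def2-SVP in the gas phase, unless something else is named, and a barrier is counted from the reactant at its lowest located minimum. For the passage of H9 from C9 to C3, the calculation finds a 41.4 kcal/mol barrier in electronic energy above the reactant at its lowest located minimum at ωB97M-V/def2-TZVP//B3LYP-D3(BJ)/def2-SVP in the gas phase.

B: That is the bare electronic energy. What is the next kind along?

A: Zero-point energy is the vibrational energy that a structure keeps even in its lowest vibrational state. Including it, the step has a 38.4 kcal/mol barrier in electronic energy with zero-point energy above the reactant at its lowest located minimum at ωB97M-V/def2-TZVP//B3LYP-D3(BJ)/def2-SVP in the gas phase. On the geometry's own level, going from electronic energy to electronic energy with zero-point energy at B3LYP-D3(BJ)/def2-SVP in the gas phase lowers the barrier, counted from the reactant at its lowest located minimum, by 3.0 kcal/mol.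

B: Enthalpy next?

A: Enthalpy brings a 37.5 kcal/mol barrier in enthalpy above the reactant at its lowest located minimum at ωB97M-V/def2-TZVP//B3LYP-D3(BJ)/def2-SVP in the gas phase.

B: And free energy?

A: Here the step needs a 40.0 kcal/mol barrier in free energy (harmonic, 1 atm) above the reactant at its lowest located minimum at ωB97M-V/def2-TZVP//B3LYP-D3(BJ)/def2-SVP in the gas phase.

B: What about the treatment of low modes?

A: That variant comes to a 39.5 kcal/mol barrier in free energy (low modes after Grimme, 1 atm) above the reactant at its lowest located minimum at ωB97M-V/def2-TZVP//B3LYP-D3(BJ)/def2-SVP in the gas phase.

B: And the standard state?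

A: The calculation has a 40.0 kcal/mol barrier in free energy (harmonic, 1 M) above the reactant at its lowest located minimum at ωB97M-V/def2-TZVP//B3LYP-D3(BJ)/def2-SVP in the gas phase, and beside it a 39.5 kcal/mol barrier in free energy (low modes after Grimme, 1 M) above the reactant at its lowest located minimum at ωB97M-V/def2-TZVP//B3LYP-D3(BJ)/def2-SVP in the gas phase.

B: Now keep the geometries and vary the level. What do the others give?

A: The barrier in electronic energy above the reactant at its lowest located minimum in the gas phase, always with the saddle point and the minima on both sides as optimised at B3LYP-D3(BJ)/def2-SVP, comes to 39.5 kcal/mol at B3LYP-D3(BJ)/def2-SVP, 41.0 kcal/mol at M06-2X/6-311+G(d,p), 41.4 kcal/mol at M06-2X/def2-TZVP, 37.5 kcal/mol at PBE0-D3(BJ)/def2-SVP and 41.4 kcal/mol at ωB97M-V/def2-TZVP.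

B: And each one counted against the geometry's own level?

A: One shift at a time. Going from B3LYP-D3(BJ)/def2-SVP to M06-2X/6-311+G(d,p)//B3LYP-D3(BJ)/def2-SVP, in electronic energy in the gas phase, raises the barrier, counted from the reactant at its lowest located minimum, by 1.5 kcal/mol. Next, going from B3LYP-D3(BJ)/def2-SVP to M06-2X/def2-TZVP//B3LYP-D3(BJ)/def2-SVP, in electronic energy in the gas phase, raises the barrier, counted from the reactant at its lowest located minimum, by 1.9 kcal/mol. Finally, going from B3LYP-D3(BJ)/def2-SVP to PBE0-D3(BJ)/def2-SVP//B3LYP-D3(BJ)/def2-SVP, in electronic energy in the gas phase, lowers the barrier, counted from the reactant at its lowest located minimum, by 2.0 kcal/mol.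

B: What happens with a continuum around the molecule?

A: Two solvents appear, each with two models. Going from the gas phase to a conductor-like polarizable continuum model of acetonitrile at B3LYP-D3(BJ)/def2-SVP, in electronic energy, moves the barrier, counted from the reactant at its lowest located minimum, by 1.0 kcal/mol, which counts as about the same. With the second model, going from the gas phase to the SMD (solvation model based on density) continuum model of acetonitrile at B3LYP-D3(BJ)/def2-SVP, in electronic energy, moves the barrier, counted from the reactant at its lowest located minimum, by 0.9 kcal/mol, which counts as about the same. For the other solvent, going from the gas phase to a conductor-like polarizable continuum model of toluene at B3LYP-D3(BJ)/def2-SVP, in electronic energy, moves the barrier, counted from the reactant at its lowest located minimum, by 0.5 kcal/mol, which counts as about the same. Its second model completes the set: going from the gas phase to the SMD (solvation model based on density) continuum model of toluene at B3LYP-D3(BJ)/def2-SVP, in electronic energy, moves the barrier, counted from the reactant at its lowest located minimum, by 0.3 kcal/mol, which counts as about the same.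

B: Where does the step lead?

A: The path carries a reaction energy of 3.4 kcal/mol in electronic energy between the minima at the two ends of the path at B3LYP-D3(BJ)/def2-SVP in the gas phase. The step has a reaction energy of 1.0 kcal/mol in electronic energy between the minima at the two ends of the path at ωB97M-V/def2-TZVP//B3LYP-D3(BJ)/def2-SVP in the gas phase.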